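`CC(=O)[CH:5]=[N+:8]=[N-:4].CO[C:3](C)=[CH2:9]`

Which groups sit at the reacting atoms here, and which bonds change when these two molecules join?

As drawn, an acetyl group sits on C5, and a methoxy group and a methyl group sit on C3: `CC(=O)[CH:5]=[N+:8]=[N-:4].CO[C:3](C)=[CH2:9]>>CO[C@@:3]1(C)[N:4]=[N:8][C@H:5](C(C)=O)[CH2:9]1`.

The step drawn here, read from left to right, is a 1,3-dipolar cycloaddition of a diazo compound to an alkene.

On the left, `CC(=O)[CH:5]=[N+:8]=[N-:4]` is a diazo ketone: the diazo unit runs from C5 through N8 to N4, with a formal plus charge on N8 and a formal minus charge on N4, and C5 also bears one hydrogen. Its partner `[CH2:9]=[C:3](C)OC` is an enol ether, with C3 double-bonded to C9, a methylene end. On the right stands a single molecule, `CO[C@:3]1(C)[CH2:9][C@@H:5](C(C)=O)[N:8]=[N:4]1`, with no formal charge, and C3, N4, N8, C5 and C9 make up its five-membered ring. Two bonds are new on this side. C5-C9 forms between the diazo carbon and the methylene end. N4-C3 forms between the end nitrogen of the diazo unit and the carbon that bears the methoxy group. No bond between two atoms is gone altogether: C5-N8 drops to a single bond, and C9-C3 drops to a single bond. C3 and C5 are both stereocentres in the product as drawn, and the drawing gives each one a defined configuration.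

In this class two molecules become one; energies, geometries and harmonic frequencies alike come from B3LYP-D3(BJ)/def2-SVP, gas phase; both reaction energies are differences between the separate, relaxed molecules of the two sides, product side less reactant side; free energies are for ideal gases at 298.15 K, each species at 1 atm. This step has an electronic reaction energy of -24.1 kcal/mol; in free energy it stands at -6.5 kcal/mol: a correction of +17.6 kcal/mol. By itself the entropy term is +14.6 kcal/mol: of two molecules' translation and rotation only one molecule's is left in the product; the rest of the correction, +3.0 kcal/mol, is zero-point energy and thermal enthalpy. Across all classes, over 22,021 computed steps in which two molecules become one (none larger than 28 non-hydrogen atoms), around a median of +18.1 kcal/mol, four in five of the corrections lie from +16.1 kcal/mol to +19.7 kcal/mol; for a similar step of a class not counted here: add 18.1 kcal/mol to its electronic reaction energy; margin 2.0 kcal/mol. The margin is too narrow for some kinds of joining, though, whose correction is only about 15 kcal/mol. For the 719 steps counted in this class alone the correction has a median of +18.4 kcal/mol and spans +17.2 kcal/mol to +19.5 kcal/mol in four cases of five; this step lies inside that range. The class's rule gives a further step's reaction energy in free energy as its electronic reaction energy plus 18.4 kcal/mol, give or take 1.2 kcal/mol, that range's farthest reach from its median; the margins told here describe the correction's spread, not the reaction energy's accuracy. This step by the coarser rule: -6.0 kcal/mol, against -6.5 kcal/mol from the calculation, a gap of 0.5 kcal/mol, inside that rule's margin of 2.0 kcal/mol. By the class's median, -24.1 kcal/mol plus 18.4 kcal/mol, the estimate for this step is -5.7 kcal/mol: a gap of 0.8 kcal/mol to the computed -6.5 kcal/mol, inside the class's margin of 1.2 kcal/mol; the nearer estimate is the coarser one.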